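In `COC(=O)[C@H:3](C(C)C)[C:8](=O)[N:7]=[N+:9]=[N-:4]>>COC(=O)[C@H:3](C(C)C)[N:7]=[C:8]=O.[N:9]#[N:4]`, the bond to be made is C3-N7, and the bonds to be broken are C3-C8 and N7-N9. The step drawn here, read from left to right, is a Curtius rearrangement. The reactant is an acyl azide that also carries a methyl ester group. Its chain of three nitrogen atoms runs N7, N9, N4 and is attached through N7 to the carbonyl carbon C8. C8 has three neighbours: C3, its carbonyl oxygen and N7. N7 is drawn with a single bond to C8 and a double bond to N9. N9 carries a formal positive charge and a double bond to the terminal atom N4, which carries a formal negative charge. C3 is a stereocentre with four different substituents: a hydrogen, an isopropyl group, the methyl ester group and C8. No bond of the isopropyl group or of the ester group stands among the changes, and the hydrogen on C3 stays in place. The step gives two molecules, an isocyanate and molecular nitrogen. In the isocyanate, N7 stands on C3 in the place that C8 held in the reactant, and the stereocentre is drawn with its other three substituents unchanged. C8-N7 rises to a double bond, so C8 now bears two double bonds, one to N7 and one to its oxygen. N9 and N4 leave as a neutral molecule: N9-N4 rises to a triple bond, and both atoms are drawn uncharged. Both barriers are electronic energies in the gas phase, counted from the reactant at its lowest located minimum, on geometries from B3LYP-D3(BJ)/def2-SVP. 34.5 kcal/mol at B3LYP/def2-SVP, 34.8 kcal/mol at B3LYP-D3(BJ)/def2-SVP: this step's barrier moves by +0.3 kcal/mol between the two. Among the 203 steps of its class computed alike the median move is +0.3 kcal/mol; between -0.2 kcal/mol and +0.6 kcal/mol lie eight of ten: this step lies inside that span. The class's median move, +0.3 kcal/mol, is small: what counts on a next step of this class computed alike is the allowance: the barrier at B3LYP/def2-SVP with the median added came within 0.5 kcal/mol of the barrier at B3LYP-D3(BJ)/def2-SVP in eight of ten or more of these steps. For this step the sum is 34.8 kcal/mol and the barrier at B3LYP-D3(BJ)/def2-SVP 34.8 kcal/mol: 0.0 kcal/mol apart, within the allowance. B3LYP-D3(BJ)/def2-SVP puts this step's barrier too high: on the same geometries ωB97M-V/def2-TZVP gives 26.8 kcal/mol.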